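`COC(=O)CC(C)(C)[C:4]#[CH:1].C[S:9][OH:5]`

The bonds C1-H5 and C4-S9 have to be made and the bond O5-H5 has to be broken in `COC(=O)CC(C)(C)[C:4]#[CH:1].C[S:9][OH:5]>>COC(=O)CC(C)(C)[C:4](=[CH2:1])[S@@:9](C)=[O:5]`. The step drawn here, read from left to right, is a syn addition of a sulfenic acid to an alkyne over five centres, giving the vinyl sulfoxide. Two molecules stand on the left and one on the right. The left-hand alkyne is terminal: C1 carries one hydrogen, and C4 is bonded to a carbon bearing two methyl groups and a methylene group. That methylene group is attached to the carbonyl carbon of a methyl ester. In the sulfenic acid, S9 is bonded to a methyl group and to O5, and O5 carries H5. The right-hand molecule is the vinyl sulfoxide, in which H5 has passed from O5 to C1. C1 now carries two hydrogens and forms a methylene end. C4 carries no hydrogen; its partners are C1, S9 and the carbon with the two methyl groups. The link between C1 and C4 is drawn as a triple bond in the alkyne and as a double bond in the product. S9 carries C4, a methyl group and O5, with a double bond drawn to O5, and it is a stereocentre of one drawn configuration. Both levels are run on one set of geometries, from B3LYP-D3(BJ)/def2-SVP; each reaction energy is taken between the separate, relaxed molecules of the two sides; electronic energies in the gas phase are used throughout. The reaction energy of this step is -27.3 kcal/mol at B3LYP-D3(BJ)/def2-SVP, -28.8 kcal/mol at ωB97M-V/def2-TZVP; the shift is -1.5 kcal/mol. Among the 289 steps counted for this class, the median shift is -4.4 kcal/mol and eight of ten fall between -5.1 kcal/mol and -2.8 kcal/mol; this step is among those counted and lies over that span. For a further step of this class, take 4.4 kcal/mol off its reaction energy at B3LYP-D3(BJ)/def2-SVP to estimate the one at ωB97M-V/def2-TZVP, give or take 1.6 kcal/mol, as far as that span reaches from the median; the margin is on the shift between the two levels alone, not on how accurate either level is. For this step the rule yields -27.3 kcal/mol less 4.4 kcal/mol, that is -31.7 kcal/mol, against -28.8 kcal/mol at ωB97M-V/def2-TZVP; the difference, 2.9 kcal/mol, is outside the margin.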